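In `C[O:5][C:4](=[O:6])/[C:3](N)=[CH:1]\C>>C[O:5][CH:1](C)[C:3](N)=[C:4]=[O:6]`, C1 carries a methyl group and one hydrogen, C3 an amino group, and C4 the carbonyl oxygen O6 and the methoxy oxygen O5. A class here gathers steps in which the same bonds change; in this step a carbon-oxygen bond forms, a carbon-oxygen bond breaks, a carbon-carbon single bond becomes a double bond and a carbon-carbon double bond becomes a single bond; its fellow members are steps that start from one molecule, from two public data sets, recomputed here. Of a structure only the changing bonds, and which of them have an atom in common, decide on membership; 10 non-hydrogen atoms is the largest member's size.

What kind of molecule is the reactant? It is an open chain with no ring: an alkene with C1 and C3 as its two carbons, and a methyl ester attached through C4 at C3. C3 carries both the amino group and the ester group. O5 stands two bonds away from C3 and three bonds away from C1.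

Which bonds change? The methoxy group leaves C4 for C1: O5-C4 breaks and C1-O5 forms. C1-C3 drops to a single bond, and C3-C4 rises to a double bond.

What is new in the product? It holds a ketene unit, with C3, C4 and O6 in a row joined by double bonds. C1 now bears the methoxy oxygen, its methyl group and one hydrogen.

What shape does the saddle point have? At the saddle point, four of the five labelled atoms form a ring, and the other labelled atom lies outside it.

Geometries from B3LYP-D3(BJ)/def2-SVP; on them electronic energies in the gas phase, barriers from the minimum at the reactant end of the path. Between M06-2X/def2-TZVP and ωB97M-V/def2-TZVP this step's barrier moves by -3.1 kcal/mol: from 71.2 kcal/mol to 68.1 kcal/mol. Over 302 steps of the class, computed alike, that change has a median of -3.6 kcal/mol; its middle eight tenths run from -4.7 kcal/mol to -2.9 kcal/mol: this step lies inside that span. For a next step of this class computed alike, add the class's median to its barrier at M06-2X/def2-TZVP and allow 1.1 kcal/mol either way for the barrier at ωB97M-V/def2-TZVP: of the steps counted, eight of ten or more bear that out. Two distances for this step: 3.1 kcal/mol between its barriers at M06-2X/def2-TZVP and at ωB97M-V/def2-TZVP as they stand, 0.5 kcal/mol once the median is added (67.6 kcal/mol): the latter is within the allowance. This step is itself among the 302 steps counted.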